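Student: What actually happens, bond by bond, when this sulfine meets the alkene?

Tutor: Let us begin at the reactant end of the path, with the two molecules as drawn. The first is `CC(C)/[CH:7]=[S+:9]/[O-:1]`. Its C7 carries the isopropyl group and one hydrogen, and it is double-bonded to S9. S9 carries a formal positive charge and O1 a formal negative charge. Those three atoms, C7, S9 and O1, are the chain that adds across the alkene. The second molecule is `Brc1ccc([CH:3]=[CH2:2])cc1`. Its C3 carries the bromophenyl ring, with the bromine para to C3, and it is double-bonded to the methylene end C2. Here is the whole step: `CC(C)/[CH:7]=[S+:9]/[O-:1].Brc1ccc([CH:3]=[CH2:2])cc1>>CC(C)[C@@H:7]1[S:9][O:1][CH2:2][C@@H:3]1c1ccc(Br)cc1`. As drawn, from left to right, this step is a 1,3-dipolar cycloaddition of a sulfine (a thiocarbonyl oxide) to an alkene.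

Now read the drawing from left to right. Two bonds form: C7-C3 and O1-C2. C7 ends up joined to C3 and O1 to C2, so the product holds a ring of five atoms: C7, S9, O1, C2 and C3. In that ring C7-S9 drops to a single bond, and C3-C2 drops to a single bond. The formal charges on S9 and O1 are gone from the drawn product. The bromophenyl ring stays on C3, and the isopropyl group stays on C7.

Two things stay open: where on the path the transition state lies, and how high its barrier stands. To follow the path we need a convention. What follows is electronic energy at B3LYP-D3(BJ)/def2-SVP in the gas phase wherever nothing else is named, with each barrier counted from the complex of the two partners. Also, by bond order is meant the Wiberg bond order in the IAO basis, by charge the IAO charge.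

Look at the atom pairs that are to bond, C7 with C3 and O1 with C2. At 26% of the stretch of the path in which the bonds change the electronic energy at B3LYP-D3(BJ)/def2-SVP in the gas phase is 11.3 kcal/mol above the complex of the two partners, with C7-C3 at 2.57 Å (bond order 0.11), O1-C2 at 2.28 Å (0.16).

Where does the transition state lie? The transition state lies at 50% of the stretch of the path in which the bonds change. Judged by how far the bond changes have come, the transition state is early. Along the path the bonds change in one stage.

How high is the barrier there? The calculation finds a barrier in electronic energy above the complex of the two partners at B3LYP-D3(BJ)/def2-SVP in the gas phase that comes to 16.3 kcal/mol. Right beside it stands a barrier in electronic energy above the complex of the two partners at ωB97M-V/def2-TZVP//B3LYP-D3(BJ)/def2-SVP in the gas phase that comes to 24.3 kcal/mol.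

Now look once more at C7-C3 and O1-C2, the two new bonds. At 98% of the stretch of the path in which the bonds change the electronic energy at B3LYP-D3(BJ)/def2-SVP in the gas phase is 16.6 kcal/mol below the complex of the two partners, with C7-C3 at 1.76 Å (bond order 0.89), O1-C2 at 1.46 Å (0.94). At 98% of that stretch the path is not yet at its end: the energy there lies 12.1 kcal/mol above the minimum at the product end of the path. The calculation gives a -28.7 kcal/mol reaction energy in electronic energy between the minima at the two ends of the path at B3LYP-D3(BJ)/def2-SVP in the gas phase. The def2-SVP basis is too small for the bonds of oxidised sulfur. With the geometries unchanged, a better level, ωB97M-V/def2-TZVP, gives this step a reaction energy of -23.0 kcal/mol.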